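What could the forecaster see? It could see the two starting structures and the labelled product, drawn here as `Clc1ccc([N:4]=[N+:2]=[N-:1])cc1.c1cc([C:9]#[CH:7])co1>>Clc1ccc(-[n:4]2[n:2][n:1][c:9](-c3ccoc3)[cH:7]2)cc1`. It could also see which bonds change. It could see no energy, no length and no bond order of the calculation. Whatever it concluded could start only from the drawing.

The step drawn here, read from left to right, is a 1,3-dipolar cycloaddition of an azide to an alkyne. Partner A is `[N-:1]=[N+:2]=[N:4]c1ccc(Cl)cc1`, which bears N1, N2 and N4, and partner B is `[CH:7]#[C:9]c1ccoc1`, which bears C7 and C9.

Read the drawing with care. N4 is the azide nitrogen that carries the chlorophenyl ring, N2 is the middle nitrogen and N1 is the terminal one. C7 is the alkyne carbon that bears hydrogen, and C9 bears the furan ring. The drawing joins N4 to C7 and N1 to C9. These two new bonds close a ring of five atoms in the product: N4, N2, N1, C9 and C7.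

What has to be known about the barrier, and what could be reasoned from the drawing alone? The forecaster reasoned that the alkyne would have to bend and that the azide would have to give up its linear shape. It thought that the frontier-orbital match between an aryl azide and an aryl alkyne would be only moderate. It expected the chloro group to lower the azide orbitals a little. It expected the furan ring to raise the occupied level of the alkyne a little. The forecaster concluded that the step would be slow and that its barrier would reflect these costs.

Which new bond should be the shorter one at the transition state? The forecaster reasoned that N1-C9 would be the shorter bond because it mistook N1 for the more nucleophilic end of the azide, which is in fact the substituted nitrogen, N4. It thought that C9 would stabilise developing positive character through the furan ring. It expected N4-C7 to be the longer bond because, on that mistaken view of the azide, N4 should be less nucleophilic. The forecaster judged that the transition state would be central because both bonds would still be long and pyramidalization only partial.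

Now each question goes to the calculation in turn. What follows is electronic energy at ωB97M-V/def2-TZVP on geometries from B3LYP-D3(BJ)/def2-SVP in the gas phase, with each barrier counted from the separated molecules, wherever nothing else is named.

How do the frontier orbitals of the two partners compare? The gap from the HOMO of partner B to the LUMO of partner A at B3LYP-D3(BJ)/def2-SVP, 5.1 eV, is smaller than the gap from the HOMO of partner A to the LUMO of partner B at B3LYP-D3(BJ)/def2-SVP, 5.9 eV.

What does reaching the transition state cost each partner in distortion? The electronic distortion energy of partner A at B3LYP-D3(BJ)/def2-SVP in the gas phase, 18.4 kcal/mol, is larger than that of partner B, 8.6 kcal/mol. What do the distorted partners get back from each other? The calculation places between them an electronic interaction energy of -13.0 kcal/mol between the two distorted partners at the transition state at B3LYP-D3(BJ)/def2-SVP in the gas phase.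

How high is the barrier itself? A first figure is a barrier of 14.1 kcal/mol in electronic energy above the separated molecules at B3LYP-D3(BJ)/def2-SVP in the gas phase. The calculation then arrives at a barrier of 19.9 kcal/mol in electronic energy above the separated molecules at ωB97M-V/def2-TZVP//B3LYP-D3(BJ)/def2-SVP in the gas phase. The blind forecast of 24.0 kcal/mol for the barrier in electronic energy above the separated molecules at ωB97M-V/def2-TZVP//B3LYP-D3(BJ)/def2-SVP in the gas phase lies 4.1 kcal/mol over the calculated value.

What of the whole step? Its balance is a reaction energy of -71.8 kcal/mol in electronic energy between the separate, relaxed molecules of the two sides at ωB97M-V/def2-TZVP//B3LYP-D3(BJ)/def2-SVP in the gas phase.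

Where do the two new bonds stand at the transition state? The optimised structure has an N4-C7 distance of 2.19 Å at the transition state. The forecast of 2.30 Å for N4-C7 is 0.11 Å longer than the calculated value and counts as a hit. Turning to the other new bond, the computed geometry has an N1-C9 distance of 2.20 Å. The forecast of 2.15 Å for N1-C9 is 0.05 Å shorter than the calculated value and counts as a hit. For scale, the finished ring has an N4-C7 distance of 1.37 Å at the product end of the path and an N1-C9 distance of 1.37 Å.

Distances alone leave open how far the bonding has come, and that needs a measure of its own. The bond orders are of Wiberg's kind, in the IAO basis and the charges are IAO charges, at B3LYP-D3(BJ)/def2-SVP. The new bonds carry an N4-C7 bond order of 0.27 at the transition state and an N1-C9 bond order of 0.29. The bonds that the partners bring carry an N4-N2 bond order of 1.42, an N2-N1 bond order of 2.13 and a C7-C9 bond order of 2.46. N4-C7 stands at 22% of its change in bond order, and N1-C9 stands at 23% of its change in bond order. At the transition state, N1-C9 and N4-C7 are about equally far along. On average the two forming bonds stand at 22% of their change in bond order at the transition state. The path has a single stage. On the look of the transition state, the blind forecast that the transition state would be central does not hold: this is an early transition state.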